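A: Here are the structures: `COCS(=O)(=O)[N:4]=[S@:6](C)[C:7](C)(C)[CH3:9]>>COCS(=O)(=O)[NH:4][S:6]C.C[C:7](C)=[CH2:9]`. The forecaster thought that N4 would reach back to H9 on C9 while C7-S6 would stretch and break.

As drawn, from left to right, this step is a syn elimination of a sulfilimine over five centres, the nitrogen taking the beta hydrogen and N4-S6 dropping from a double to a single bond, giving an alkene and a sulfenamide.

B: How easy should that be?

A: The forecaster reasoned that the tertiary C7 would leave a weak carbon-sulfur bond. It expected the two methyl groups left on C7 to stabilise the new double bond between C7 and C9. It mistakenly thought the sulfonyl group on N4 would make the nitrogen a good acceptor of the hydrogen, when that group in fact withdraws electrons and makes the nitrogen less basic.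

B: Easy compared with what?

A: The forecaster argued that a sulfilimine nitrogen would be a better internal base than a sulfoxide oxygen. It also expected a weaker sulfur-carbon bond here than in a sulfoxide. The barrier should then come in under that of sulfoxide fragmentation.

B: And what shape would the transition state have, on that reasoning?

A: The forecaster pictured C7-S6 as long at the transition state. It expected H9 to sit between C9 and N4 with H9-C9 stretched. It reasoned that the forming and breaking bonds would all be partway changed. The forecaster concluded that the transition state would be central.

B: Then on to the calculation. Where does the hydrogen stand?

A: The optimised reactant has an H9-C9 distance of 1.10 Å at the reactant end of the path. The transition state has an H9-C9 distance of 1.27 Å at the transition state; the forecast of 1.35 Å for H9-C9 came out 0.08 Å too long, which counts as a hit.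

B: What about the carbon-sulfur bond?

A: In the reactant the calculation has a C7-S6 distance of 1.87 Å at the reactant end of the path. At the transition state the structure shows a C7-S6 distance of 2.55 Å at the transition state. The forecast of 2.45 Å for C7-S6 came out 0.10 Å too short, which counts as a hit.

B: And the bond that the hydrogen is heading for?

A: The transition state holds an H9-N4 distance of 1.45 Å, and the product end of the path holds an H9-N4 distance of 1.03 Å at the product end of the path.

B: Which of these bonds carries the motion over the saddle point?

A: The transition state has a single imaginary frequency of 607i cm-1. Of the stretching of the three forming and breaking bonds in the imaginary mode, H9-N4 makes up 59%. Of the stretching of the three forming and breaking bonds in the imaginary mode, C7-S6 makes up 3%.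

B: How far has each bond come, then, in electronic terms?

A: By bond order is meant the Wiberg bond order in the IAO basis, by charge the IAO charge, at B3LYP-D3(BJ)/def2-SVP. The transition state carries a bond order of 0.34 for H9-N4 at the transition state, a bond order of 0.56 for H9-C9 and a bond order of 0.33 for C7-S6. Beside them stands a bond order of 1.32 for C9-C7.

B: As progress toward the product?

A: H9-N4 has covered 40% of the way to its product bond order at the transition state, and H9-C9 has covered 43% of the way to its product bond order. C7-S6 has covered 62% of the way to its product bond order. Along the path H9-C9 and H9-N4 change together. The three forming and breaking bonds have made 48% of their change in bond order on average at the transition state, and the structure has a synchronicity of 0.86 at the transition state.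

B: What does that make of the transition state?

A: The blind forecast that the transition state would be central holds: this is a central transition state. The path has a single stage.

B: Does the charge on sulfur move along the way?

A: The calculation has S6 with a charge of 0.85 e at the reactant end of the path and S6 with a charge of 0.45 e at the transition state. On the nitrogen it has N4 with a charge of -1.00 e at the reactant end of the path and N4 with a charge of -0.84 e at the transition state.

B: That leaves the energies. What is the balance of the whole step?

A: The setting, unless another is named: electronic energy, ωB97M-V/def2-TZVP//B3LYP-D3(BJ)/def2-SVP, the gas phase, with a barrier measured from the minimum at the reactant end of the path. Between the two ends the calculation has a reaction energy that comes to -0.7 kcal/mol in electronic energy between the minima at the two ends of the path at ωB97M-V/def2-TZVP//B3LYP-D3(BJ)/def2-SVP in the gas phase.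

B: And how high is the pass?

A: Keeping the structures of the saddle point and of the minima on both sides as B3LYP-D3(BJ)/def2-SVP gave them, the barrier in electronic energy above the minimum at the reactant end of the path in the gas phase is 19.4 kcal/mol at B3LYP-D3(BJ)/def2-SVP, 27.0 kcal/mol at M06-2X/6-311+G(d,p), 22.3 kcal/mol at PBE0-D3(BJ)/def2-SVP, 24.8 kcal/mol at ωB97X-D/def2-SVP and 32.3 kcal/mol at ωB97M-V/def2-TZVP. The blind forecast of 27.0 kcal/mol for the barrier in electronic energy above the minimum at the reactant end of the path at ωB97M-V/def2-TZVP//B3LYP-D3(BJ)/def2-SVP in the gas phase came out 5.3 kcal/mol too low.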